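Start with what you can read off the drawing, `C[N+:2](C)([C@@H:6](C1CCC1)[CH:8]=[CH2:4])[O-:9]`. N2 carries a formal positive charge and four substituents: two methyl groups, the oxygen O9 with its formal negative charge, and C6. C6 bears one hydrogen and a cyclobutyl ring. Its remaining neighbour is C8, joined by a double bond to the terminal methylene carbon C4. You therefore have a charged nitrogen-oxygen pair attached to one end of a three-carbon chain, with an open alkene end at the other. What can such a molecule do?

O9 can reach over to C4. In the step as drawn, `C[N+:2](C)([C@@H:6](C1CCC1)[CH:8]=[CH2:4])[O-:9]>>C[N:2](C)[O:9][CH2:4]/[CH:8]=[CH:6]\C1CCC1`, C4-O9 forms and C6-N2 breaks, while C8-C6 rises to a double bond and C4-C8 drops to a single bond. N2 stays bonded to O9, and both formal charges are gone from the product.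

Where, then, is the fork? You will find it in the geometry of the new double bond, since both paths start from the same reactant and make and break the same two bonds. One path leads to the Z-alkene, `C[N:2](C)[O:9][CH2:4]/[CH:8]=[CH:6]\C1CCC1`, and the other to the E-alkene, `C[N:2](C)[O:9][CH2:4]/[CH:8]=[CH:6]/C1CCC1`. The cyclobutyl ring stays on C6 throughout. In the Z-alkene, that ring and C4 stand on the same side of the C8-C6 double bond; in the E-alkene, they stand on opposite sides.

What should tell the two transition states apart? One would expect the position of the cyclobutyl group to be the deciding difference. The forecaster pictured that group on the E-alkene path pointing away from the methyl groups on N2. On the Z-alkene path, the group would have to fold inward, over the nitrogen-oxygen unit and close to those methyl groups. The forecaster reasoned that this inward placement would cost real energy. The forecaster argued that the electronic demands would be alike in both directions. The forecaster expected that the E-alkene path would have the lower barrier, and that the gap could be pinned to a single figure.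

Now to the calculation: what follows is electronic energy at ωB97M-V/def2-TZVP on geometries from B3LYP-D3(BJ)/def2-SVP in the gas phase, with each barrier counted from the reactant at its lowest located minimum, wherever nothing else is named. On the order of the two barriers, the blind forecast that the E-alkene path would have the lower barrier holds: the barrier in electronic energy above the reactant at its lowest located minimum at ωB97M-V/def2-TZVP//B3LYP-D3(BJ)/def2-SVP in the gas phase on the E-alkene path, 21.3 kcal/mol, is lower than that on the Z-alkene path, 25.4 kcal/mol. The blind forecast of 3.0 kcal/mol for the gap by which the E-alkene path would lie below the other, both barriers taken in electronic energy above the reactant at its lowest located minimum at ωB97M-V/def2-TZVP//B3LYP-D3(BJ)/def2-SVP in the gas phase, came out 1.1 kcal/mol too small, which counts as a hit.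

Where does that leave the fork? The E-alkene path is favoured over the Z-alkene path, of the paths computed, and the barrier in electronic energy above the reactant at its lowest located minimum at ωB97M-V/def2-TZVP//B3LYP-D3(BJ)/def2-SVP in the gas phase of the Z-alkene path lies 4.1 kcal/mol above that of the E-alkene path.

What about the products themselves? The reaction energy in electronic energy between the reactant and the product, each at its lowest located minimum at ωB97M-V/def2-TZVP//B3LYP-D3(BJ)/def2-SVP in the gas phase on the E-alkene path, -12.4 kcal/mol, and that on the Z-alkene path, -11.9 kcal/mol, are about the same.

Now go back to the two transition states. How far have the bonds come at each? Bond orders are Wiberg bond orders in the IAO basis, at B3LYP-D3(BJ)/def2-SVP. Start with the overall share: the mean share of their change in bond order that the two forming and breaking bonds have made at the E-alkene transition state, 39%, is smaller than that at the Z-alkene transition state, 45%. Now look at the breaking bond alone: the share of its change in bond order that C6-N2 has made at the E-alkene transition state, 55%, is smaller than that at the Z-alkene transition state, 63%.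

Which of the two bonds has moved further at each saddle point? C6-N2 is further along than C4-O9 at the E-alkene transition state, and at the Z-alkene transition state, C4-O9 is less advanced than C6-N2. And what do the two paths share? The two paths are about the same in the share of its change in bond order that C4-O9 has made and the synchronicity, all at the transition state.

One last pair of barriers remains for you to lay beside the first pair. The barrier in electronic energy above the reactant at its lowest located minimum at B3LYP-D3(BJ)/def2-SVP in the gas phase on the Z-alkene path, 14.1 kcal/mol, is higher than that on the E-alkene path, 10.6 kcal/mol.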